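`C[C:6]1=[CH:8][C@@H:3]2[N:11]=[N:7][C@@:9]1(CO)[N:5]=[N:10]2`

Notes to self: one saddle point, several ways to quote its barrier.

Start with the drawing. The reactant is bicyclic, with two bridgeheads, C3 and C9, joined by three bridges of two atoms each: C6 and C8, then N7 and N11, then N5 and N10. Each bridge has a double bond as drawn. C3 bears only a hydrogen, while C9 bears the hydroxymethyl group. C6, right beside C9, bears the methyl group, and C8 has a hydrogen. The bridge of N5 and N10 has no substituents at all.

The step as drawn: `C[C:6]1=[CH:8][C@@H:3]2[N:11]=[N:7][C@@:9]1(CO)[N:5]=[N:10]2>>C[c:6]1[c:9](CO)[n:7][n:11][cH:3][cH:8]1.[N:10]#[N:5]`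

As drawn, from left to right, this step is a retro-Diels-Alder loss of dinitrogen from the bicyclic adduct of an azine and an alkyne.

Two bonds break, C9-N5 and N10-C3, and the N5 and N10 bridge leaves as a separate molecule. What stays behind is a six-membered ring with two adjacent nitrogens, with the methyl and hydroxymethyl groups on neighbouring carbons.

Open questions for this step. How high is the saddle point between these two ends? Does that height stay put when the method changes and the geometries stay the same? How far down does the path end?

A single number needs a convention. What follows is electronic energy at ωB97M-V/def2-TZVP on geometries from B3LYP-D3(BJ)/def2-SVP in the gas phase, with each barrier counted from the reactant at its lowest located minimum, wherever nothing else is named. The saddle point stands at a 2.5 kcal/mol barrier above the reactant at its lowest located minimum, in electronic energy at ωB97M-V/def2-TZVP//B3LYP-D3(BJ)/def2-SVP in the gas phase.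

Now keep the structures and swap only the method, which gives five numbers for one saddle point. With the saddle point and the minima on both sides kept as optimised at B3LYP-D3(BJ)/def2-SVP, the barrier in electronic energy above the reactant at its lowest located minimum in the gas phase comes to 1.5 kcal/mol at B3LYP-D3(BJ)/def2-SVP, 0.9 kcal/mol at B3LYP-D3(BJ)/def2-TZVP, 2.1 kcal/mol at M06-2X/def2-TZVP, 2.6 kcal/mol at ωB97X-D/6-311+G(d,p) and 2.5 kcal/mol at ωB97M-V/def2-TZVP.

Each entry can also be set against the level that made the geometries. With the functional kept, going from B3LYP-D3(BJ)/def2-SVP to B3LYP-D3(BJ)/def2-TZVP//B3LYP-D3(BJ)/def2-SVP, in electronic energy in the gas phase, moves the barrier, counted from the reactant at its lowest located minimum, by 0.6 kcal/mol: the two values count as about the same. With functional and basis set both swapped, going from B3LYP-D3(BJ)/def2-SVP to M06-2X/def2-TZVP//B3LYP-D3(BJ)/def2-SVP, in electronic energy in the gas phase, moves the barrier, counted from the reactant at its lowest located minimum, by 0.6 kcal/mol: the two values count as about the same. With yet another functional and basis set, going from B3LYP-D3(BJ)/def2-SVP to ωB97X-D/6-311+G(d,p)//B3LYP-D3(BJ)/def2-SVP, in electronic energy in the gas phase, raises the barrier, counted from the reactant at its lowest located minimum, by 1.1 kcal/mol.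

That leaves the far end of the path. This step has a reaction energy of -63.0 kcal/mol between the minima at the two ends of the path, in electronic energy at ωB97M-V/def2-TZVP//B3LYP-D3(BJ)/def2-SVP in the gas phase. It also has a reaction energy of -62.0 kcal/mol between the minima at the two ends of the path, in electronic energy at B3LYP-D3(BJ)/def2-SVP in the gas phase.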